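The bonds to make and break come straight out of this drawing: `C/[CH:2]=[CH:5]/COC/[CH:7]=[CH:4]/[C:9](F)=[CH2:6]>>C[C@@H:2]1[CH2:6][C:9](F)=[CH:4][C@H:7]2COC[C@H:5]21`. C6-C2 forms. C7-C5 forms. I count no bond that breaks outright, and each atom keeps its old neighbours. C2-C5 drops to a single bond. C4-C7 drops to a single bond. C6-C9 drops to a single bond. C9-C4 rises to a double bond.

Now I read the atoms. C2 carries the methyl group. C9 carries the fluorine. C7, C4, C9 and C6 are a run of four carbons with two double bonds in it. C2 and C5 hold the third double bond. C5 and C7 are tied together by a chain of methylene, oxygen and methylene. The reactant has no ring. The product has two: a six-membered carbon ring of C2, C6, C9, C4, C7 and C5, and a five-membered ring that holds the oxygen, C5 and C7.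

As drawn, from left to right, this step is an intramolecular Diels-Alder reaction.

I fix the structures next. The reactant, the saddle point and the product were optimised at B3LYP-D3(BJ)/def2-SVP in the gas phase. At that saddle point the ring fusion is cis. Every other level here is a single point on those same structures. How high is the saddle point above the reactant? How far does that number differ from level to level? How much energy lies between reactant and product?

Unless something else is named, an energy here is an electronic energy at B3LYP-D3(BJ)/def2-SVP in the gas phase and a barrier is counted from the reactant at its lowest located minimum.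

I take the shifts one at a time, and the dispersion term comes up for its own line. At B3LYP-D3(BJ)/def2-SVP, in electronic energy, the D3(BJ) dispersion term lowers the barrier, counted from the reactant at its lowest located minimum, by 6.7 kcal/mol. Next I keep the structures and change the level, starting with PBE0-D3(BJ)/def2-SVP. Set against B3LYP-D3(BJ)/def2-SVP, PBE0-D3(BJ)/def2-SVP//B3LYP-D3(BJ)/def2-SVP lowers the barrier, counted from the reactant at its lowest located minimum, by 1.7 kcal/mol; both barriers are in electronic energy in the gas phase. Then I take PBE0-D3(BJ)/def2-TZVP. Set against B3LYP-D3(BJ)/def2-SVP, PBE0-D3(BJ)/def2-TZVP//B3LYP-D3(BJ)/def2-SVP lowers the barrier, counted from the reactant at its lowest located minimum, by 1.4 kcal/mol; both barriers are in electronic energy in the gas phase. Now ωB97M-V/def2-TZVP. Set against B3LYP-D3(BJ)/def2-SVP, ωB97M-V/def2-TZVP//B3LYP-D3(BJ)/def2-SVP raises the barrier, counted from the reactant at its lowest located minimum, by 4.1 kcal/mol; both barriers are in electronic energy in the gas phase. I finish the shifts with ωB97X-D/def2-SVP. Set against B3LYP-D3(BJ)/def2-SVP, ωB97X-D/def2-SVP//B3LYP-D3(BJ)/def2-SVP raises the barrier, counted from the reactant at its lowest located minimum, by 3.6 kcal/mol; both barriers are in electronic energy in the gas phase.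

Now I write down the barriers themselves, opening with the level of the geometry. The barrier in electronic energy above the reactant at its lowest located minimum in the gas phase, always with the saddle point and the minima on both sides as optimised at B3LYP-D3(BJ)/def2-SVP, comes to 25.5 kcal/mol at B3LYP-D3(BJ)/def2-SVP, 32.2 kcal/mol at B3LYP/def2-SVP, 23.8 kcal/mol at PBE0-D3(BJ)/def2-SVP, 24.1 kcal/mol at PBE0-D3(BJ)/def2-TZVP, 29.6 kcal/mol at ωB97M-V/def2-TZVP and 29.1 kcal/mol at ωB97X-D/def2-SVP.

That leaves the two ends of the path, in the same order of levels. I begin with a reaction energy of -34.7 kcal/mol at B3LYP-D3(BJ)/def2-SVP in the gas phase, in electronic energy, between the reactant and the product, each at its lowest located minimum. Beside it I set a reaction energy of -29.4 kcal/mol at B3LYP/def2-SVP//B3LYP-D3(BJ)/def2-SVP in the gas phase, in electronic energy, between the reactant and the product, each at its lowest located minimum. Then I note a reaction energy of -45.0 kcal/mol at PBE0-D3(BJ)/def2-SVP//B3LYP-D3(BJ)/def2-SVP in the gas phase, in electronic energy, between the reactant and the product, each at its lowest located minimum. Next comes a reaction energy of -41.9 kcal/mol at PBE0-D3(BJ)/def2-TZVP//B3LYP-D3(BJ)/def2-SVP in the gas phase, in electronic energy, between the reactant and the product, each at its lowest located minimum. After that stands a reaction energy of -39.3 kcal/mol at ωB97M-V/def2-TZVP//B3LYP-D3(BJ)/def2-SVP in the gas phase, in electronic energy, between the reactant and the product, each at its lowest located minimum. I close with a reaction energy of -43.5 kcal/mol at ωB97X-D/def2-SVP//B3LYP-D3(BJ)/def2-SVP in the gas phase, in electronic energy, between the reactant and the product, each at its lowest located minimum.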